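`C[SiH2:9][CH2:2][C@H:3](C#N)[F:4]`

Exam question: for the step drawn below, how far does the barrier differ from one level of theory to the next when all levels share the structures of a single optimisation?

Answer: start with the groups. In the reactant, Si9 carries a methyl group and two hydrogens and is bonded to C2, a methylene carbon. Next to C2 stands C3, which carries F4, a cyano group and one hydrogen, and is the one stereocentre of the molecule. The fluorine therefore sits on the carbon adjacent to the one that holds silicon. The reaction as drawn is `C[SiH2:9][CH2:2][C@H:3](C#N)[F:4]>>C[SiH2:9][F:4].N#C[CH:3]=[CH2:2]`.

Reading the two sides against each other, Si9-F4 forms, while Si9-C2 and C3-F4 break. C2-C3 rises to a double bond. The methyl group stays on Si9, the cyano group stays on C3, and the drawn products hold no stereocentre. As drawn, from left to right, this step is a four-centre beta-elimination of a 2-substituted ethylsilane.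

The saddle point and the minima on both sides were optimised at B3LYP-D3(BJ)/def2-SVP. The levels M06-2X/6-31G(d) and ωB97M-V/def2-TZVP enter as single points on those structures. Two questions are open. What does going to each of these levels do to the barrier? And how high is the barrier at each level?

Throughout this answer, energies are given in electronic energy at B3LYP-D3(BJ)/def2-SVP in the gas phase and a barrier is counted from the reactant at its lowest located minimum, unless something else is named.

The shifts come before the barriers. With B3LYP-D3(BJ)/def2-SVP as the reference, M06-2X/6-31G(d)//B3LYP-D3(BJ)/def2-SVP gives a barrier, counted from the reactant at its lowest located minimum, that is 3.5 kcal/mol higher, in electronic energy in the gas phase. For the remaining level, with B3LYP-D3(BJ)/def2-SVP as the reference, ωB97M-V/def2-TZVP//B3LYP-D3(BJ)/def2-SVP moves the barrier, counted from the reactant at its lowest located minimum, by no more than 0.2 kcal/mol, in electronic energy in the gas phase: the two values count as about the same.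

Now the barriers themselves, which belong to the loss of Si9-C2 and C3-F4 in this one step. In the calculation, one set of structures, the saddle point and the minima on both sides as optimised at B3LYP-D3(BJ)/def2-SVP, gives a barrier in electronic energy above the reactant at its lowest located minimum in the gas phase of 37.8 kcal/mol at B3LYP-D3(BJ)/def2-SVP, 41.3 kcal/mol at M06-2X/6-31G(d) and 37.6 kcal/mol at ωB97M-V/def2-TZVP.

The energy of the two sides remains, with `C[SiH2]C[C@@H](F)C#N` on the left and `C[SiH2]F` and `C=CC#N` on the right.

The step as a whole comes out with a reaction energy of -15.6 kcal/mol at B3LYP-D3(BJ)/def2-SVP in the gas phase, in electronic energy, between the separate, relaxed molecules of the two sides. Single points on the same minima yield a reaction energy of -15.6 kcal/mol at M06-2X/6-31G(d)//B3LYP-D3(BJ)/def2-SVP in the gas phase, in electronic energy, between the separate, relaxed molecules of the two sides. The remaining level closes the set with a reaction energy of -20.5 kcal/mol at ωB97M-V/def2-TZVP//B3LYP-D3(BJ)/def2-SVP in the gas phase, in electronic energy, between the separate, relaxed molecules of the two sides.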